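`CC(C)[C@:5](c1ccoc1)([C:3](=[O:9])[O-:4])[N+:7]([O-])=[O:1]`

Let us start with what hangs on C5. This carbon carries four groups: an isopropyl group, a furan ring, a nitro group through N7, and a carboxylate through C3. The carboxylate carbon C3 holds the two oxygens O9 and O4, and the negative charge of the anion is drawn on O4. In the nitro group, N7 bears a formal positive charge, with O1 drawn doubly bonded and the other oxygen drawn with a negative charge.

The step we want to follow is `CC(C)[C@:5](c1ccoc1)([C:3](=[O:9])[O-:4])[N+:7]([O-])=[O:1]>>CC(C)/[C:5](c1ccoc1)=[N+:7](/[O-])[O-:1].[C:3](=[O:9])=[O:4]`.

As drawn, from left to right, this step is a loss of carbon dioxide from a nitroacetate anion.

Reading the two sides against each other, C3-C5 breaks and C3 leaves with both of its oxygens as carbon dioxide. On the departing fragment, O4-C3 rises to a double bond. On the side that stays, C5-N7 rises to a double bond, N7-O1 drops to a single bond, and O1 ends up with a negative charge.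

What should we look for before any number? From the structures one would expect carbon dioxide to depart as a neutral, stable small molecule. The forecaster reasoned that the nitro group should spread the negative charge left behind over its two oxygens. It reasoned that the furan ring should spread that charge a little further. The forecaster concluded that the barrier should be low for the cleavage of a carbon-carbon bond. For the energy of the whole step, the forecaster expected a downhill reaction, since carbon dioxide should give back strong double bonds. The forecaster thought that the well-solvated reactant anion would temper that gain.

Now we need a convention before we write any energy: unless something else is named, barriers are counted from the reactant at its lowest located minimum and given in electronic energy, in a conductor-like polarizable continuum model of water, at ωB97M-V/def2-TZVP//B3LYP-D3(BJ)/ma-def2-SVP (with p functions on hydrogen); the geometries were optimised in that medium too.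

For the bare electronic energy the calculation finds a barrier of 17.4 kcal/mol at ωB97M-V/def2-TZVP//B3LYP-D3(BJ)/ma-def2-SVP (with p functions on hydrogen) in a conductor-like polarizable continuum model of water, in electronic energy, above the reactant at its lowest located minimum. On how high the saddle point stands, the blind forecast of 15.0 kcal/mol for the barrier in electronic energy above the reactant at its lowest located minimum at ωB97M-V/def2-TZVP//B3LYP-D3(BJ)/ma-def2-SVP (with p functions on hydrogen) in a conductor-like polarizable continuum model of water lies 2.4 kcal/mol under the calculated value.

Let us walk through the kinds of energy one at a time, keeping the same saddle point. Zero-point energy brings us to a barrier of 15.8 kcal/mol at ωB97M-V/def2-TZVP//B3LYP-D3(BJ)/ma-def2-SVP (with p functions on hydrogen) in a conductor-like polarizable continuum model of water, in electronic energy with zero-point energy, above the reactant at its lowest located minimum. Enthalpy then gives a barrier of 16.1 kcal/mol at ωB97M-V/def2-TZVP//B3LYP-D3(BJ)/ma-def2-SVP (with p functions on hydrogen) in a conductor-like polarizable continuum model of water, in enthalpy, above the reactant at its lowest located minimum. Free energy with harmonic modes comes next, with a barrier of 14.4 kcal/mol at ωB97M-V/def2-TZVP//B3LYP-D3(BJ)/ma-def2-SVP (with p functions on hydrogen) in a conductor-like polarizable continuum model of water, in free energy (harmonic, 1 atm), above the reactant at its lowest located minimum. For the low modes after Grimme we write a barrier of 15.1 kcal/mol at ωB97M-V/def2-TZVP//B3LYP-D3(BJ)/ma-def2-SVP (with p functions on hydrogen) in a conductor-like polarizable continuum model of water, in free energy (low modes after Grimme, 1 atm), above the reactant at its lowest located minimum.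

The standard state of a free energy says at which concentration or pressure each dissolved species is counted. At the other standard state, the harmonic count stands as a barrier of 14.4 kcal/mol at ωB97M-V/def2-TZVP//B3LYP-D3(BJ)/ma-def2-SVP (with p functions on hydrogen) in a conductor-like polarizable continuum model of water, in free energy (harmonic, 1 M), above the reactant at its lowest located minimum. The same saddle point with the low modes after Grimme shows a barrier of 15.1 kcal/mol at ωB97M-V/def2-TZVP//B3LYP-D3(BJ)/ma-def2-SVP (with p functions on hydrogen) in a conductor-like polarizable continuum model of water, in free energy (low modes after Grimme, 1 M), above the reactant at its lowest located minimum.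

Now to where the step leads. The path ends with a reaction energy of 1.1 kcal/mol at B3LYP-D3(BJ)/ma-def2-SVP (with p functions on hydrogen) in a conductor-like polarizable continuum model of water, in electronic energy, between the minima at the two ends of the path. We then note a reaction energy of 5.3 kcal/mol at ωB97M-V/def2-TZVP//B3LYP-D3(BJ)/ma-def2-SVP (with p functions on hydrogen) in a conductor-like polarizable continuum model of water, in electronic energy, between the minima at the two ends of the path. The step closes with a reaction energy of 10.2 kcal/mol at ωB97M-V/def2-TZVP//B3LYP-D3(BJ)/ma-def2-SVP (with p functions on hydrogen) in a conductor-like polarizable continuum model of water, in electronic energy, between the separate, relaxed molecules of the two sides. As for the energy of the whole step, the blind forecast of -7.0 kcal/mol for the reaction energy in electronic energy between the separate, relaxed molecules of the two sides at ωB97M-V/def2-TZVP//B3LYP-D3(BJ)/ma-def2-SVP (with p functions on hydrogen) in a conductor-like polarizable continuum model of water lies 17.2 kcal/mol under the calculated value.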